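We begin with the ring of atoms in which the bonds change, and for that we put the reaction on the board: `Cl[C:7]([CH:8]=[CH2:1])=[CH2:6].C/[N:4]=[CH:3]/C1CC1>>C[N:4]1[CH2:6][C:7](Cl)=[CH:8][CH2:1][C@@H:3]1C1CC1`. At the saddle point the reacting atoms C1, C8, C7, C6, N4 and C3 form a ring of six atoms, and the shape is endo, with cyclopropyl as the reference group. Let us read the drawing. Chlorine stands on C7, the cyclopropyl group on C3, and a methyl group on N4. C1-C3 forms, and C6-N4 forms. C8-C7 rises to a double bond, while C1-C8 and C7-C6 drop to single bonds, and C3-N4 drops to a single bond. The step drawn here, read from left to right, is a hetero-Diels-Alder reaction of a diene with a heterodienophile.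

We have one set of structures on the board: the saddle point and the minima on both sides are optimised at B3LYP-D3(BJ)/def2-SVP, and every other level we meet today is a single point on those structures. So two questions stand open. How high is the barrier at each of these levels? And what does each level give for the reaction energy? Unless the sentence names something else, read every energy as electronic energy at B3LYP-D3(BJ)/def2-SVP in the gas phase and every barrier as measured from the separated molecules.

We start with the level of the geometry itself. The calculation gives a 21.3 kcal/mol barrier at B3LYP-D3(BJ)/def2-SVP in the gas phase, in electronic energy, above the separated molecules. The step as a whole comes to a reaction energy of -33.0 kcal/mol at B3LYP-D3(BJ)/def2-SVP in the gas phase, in electronic energy, between the separate, relaxed molecules of the two sides.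

Now the single points, one functional after another, and within each functional one basis set after another. We begin with M06-2X/6-311+G(d,p). Its single point yields a 24.8 kcal/mol barrier at M06-2X/6-311+G(d,p)//B3LYP-D3(BJ)/def2-SVP in the gas phase, in electronic energy, above the separated molecules. For the step as a whole we write down a reaction energy of -34.6 kcal/mol at M06-2X/6-311+G(d,p)//B3LYP-D3(BJ)/def2-SVP in the gas phase, in electronic energy, between the separate, relaxed molecules of the two sides. Set against B3LYP-D3(BJ)/def2-SVP, M06-2X/6-311+G(d,p)//B3LYP-D3(BJ)/def2-SVP raises the barrier, counted from the separated molecules, by 3.5 kcal/mol; both barriers are in electronic energy in the gas phase.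

The same functional with another basis set comes next, M06-2X/def2-TZVP. Here we read a 26.8 kcal/mol barrier at M06-2X/def2-TZVP//B3LYP-D3(BJ)/def2-SVP in the gas phase, in electronic energy, above the separated molecules. Beside it on the board goes a reaction energy of -32.8 kcal/mol at M06-2X/def2-TZVP//B3LYP-D3(BJ)/def2-SVP in the gas phase, in electronic energy, between the separate, relaxed molecules of the two sides. Set against B3LYP-D3(BJ)/def2-SVP, M06-2X/def2-TZVP//B3LYP-D3(BJ)/def2-SVP raises the barrier, counted from the separated molecules, by 5.5 kcal/mol; both barriers are in electronic energy in the gas phase.

Now a new functional with two basis sets, starting from ωB97X-D/def2-SVP, whose basis set is that of the geometry's own level. This single point yields a 23.8 kcal/mol barrier at ωB97X-D/def2-SVP//B3LYP-D3(BJ)/def2-SVP in the gas phase, in electronic energy, above the separated molecules. For the whole step we note a reaction energy of -41.0 kcal/mol at ωB97X-D/def2-SVP//B3LYP-D3(BJ)/def2-SVP in the gas phase, in electronic energy, between the separate, relaxed molecules of the two sides. Set against B3LYP-D3(BJ)/def2-SVP, ωB97X-D/def2-SVP//B3LYP-D3(BJ)/def2-SVP raises the barrier, counted from the separated molecules, by 2.5 kcal/mol; both barriers are in electronic energy in the gas phase.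

Its partner on the board is ωB97X-D/6-311+G(d,p). There we find a 26.2 kcal/mol barrier at ωB97X-D/6-311+G(d,p)//B3LYP-D3(BJ)/def2-SVP in the gas phase, in electronic energy, above the separated molecules. The step as a whole stands at a reaction energy of -35.4 kcal/mol at ωB97X-D/6-311+G(d,p)//B3LYP-D3(BJ)/def2-SVP in the gas phase, in electronic energy, between the separate, relaxed molecules of the two sides. Set against B3LYP-D3(BJ)/def2-SVP, ωB97X-D/6-311+G(d,p)//B3LYP-D3(BJ)/def2-SVP raises the barrier, counted from the separated molecules, by 4.9 kcal/mol; both barriers are in electronic energy in the gas phase.

That leaves one last functional, on the same structures once again. We read off a 27.6 kcal/mol barrier at ωB97M-V/def2-TZVP//B3LYP-D3(BJ)/def2-SVP in the gas phase, in electronic energy, above the separated molecules. For the whole step we write a reaction energy of -33.8 kcal/mol at ωB97M-V/def2-TZVP//B3LYP-D3(BJ)/def2-SVP in the gas phase, in electronic energy, between the separate, relaxed molecules of the two sides. Set against B3LYP-D3(BJ)/def2-SVP, ωB97M-V/def2-TZVP//B3LYP-D3(BJ)/def2-SVP raises the barrier, counted from the separated molecules, by 6.3 kcal/mol; both barriers are in electronic energy in the gas phase.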